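I start from the drawing: `N#Cc1ccc([N:6]=[N+:5]=[N-:8])cc1.CO/[CH:7]=[CH:2]/C#N>>CO[C@@H:7]1[N:8]=[N:5][N:6](c2ccc(C#N)cc2)[C@H:2]1C#N`. I take the reacting atoms one at a time. N6 carries a benzene ring, and that ring has a cyano group on the carbon opposite N6. N5 is the middle nitrogen of the azide and holds the positive formal charge. N8 is the terminal nitrogen and holds the negative formal charge. C7 and C2 are the two alkene carbons. C7 carries a methoxy group. C2 carries a cyano group. Each of them also holds one hydrogen.

As drawn, from left to right, this step is a 1,3-dipolar cycloaddition of an azide to an alkene.

Now the bookkeeping. Two bonds form: N6-C2 and N8-C7. A ring of five atoms closes: C7, N8, N5, N6, C2. C2-C7 drops to a single bond. N6-N5 drops to a single bond. N6 ends with three bonds, to N5, to C2 and to the benzene ring. C2 ends bonded to C7, N6, its cyano group and its hydrogen. C7 ends bonded to C2, N8, the oxygen of the methoxy group and its hydrogen. The formal charges on N5 and N8 are gone in the product. That settles the connections, and I commit to them.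

Next I fix the conventions for the numbers. Unless the sentence names something else, read every energy as electronic energy at B3LYP-D3(BJ)/def2-SVP in the gas phase and every barrier as measured from the complex of the two partners. Also, bond orders are Wiberg bond orders in the IAO basis.

I walk the path from the reactant end. I look at N6-C2 and N8-C7. 23% of the way along the stretch of the path in which the bonds change, the electronic energy at B3LYP-D3(BJ)/def2-SVP in the gas phase lies 19.9 kcal/mol above the complex of the two partners; N6-C2 measures 2.32 Å (bond order 0.13), N8-C7 measures 2.30 Å (0.16).

Where does the transition state lie? 48% of the stretch of the path in which the bonds change lies before the transition state.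

How high is it? This step has a barrier that comes to 25.0 kcal/mol above the complex of the two partners, in electronic energy at B3LYP-D3(BJ)/def2-SVP in the gas phase, and the second calculation gives a barrier that comes to 29.1 kcal/mol above the complex of the two partners, in electronic energy at ωB97M-V/def2-TZVP//B3LYP-D3(BJ)/def2-SVP in the gas phase. The path has a single stage.

How far have the two forming bonds come at the transition state? Early or late is judged here by the bond orders: on average the two forming bonds have come 40% of their way at the transition state (early under 40%, late over 60%), which makes it central; the place on the way, in per cent of the stretch, is a second measure.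

I turn again to N6-C2 and N8-C7. 77% of the way along the stretch of the path in which the bonds change, the electronic energy at B3LYP-D3(BJ)/def2-SVP in the gas phase lies 13.4 kcal/mol above the complex of the two partners; N6-C2 measures 1.82 Å (bond order 0.69), N8-C7 measures 1.71 Å (0.78). At 77% of that stretch the path is not yet at its end: the energy there lies 24.9 kcal/mol above the minimum at the product end of the path. The calculation gives a -11.5 kcal/mol reaction energy between the minima at the two ends of the path, in electronic energy at B3LYP-D3(BJ)/def2-SVP in the gas phase.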